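In the reactant `C[C:8]([O:9][CH2:5][C:7](F)=[CH2:1])=[S:4]`, C8 bears a methyl group, the doubly bonded S4 and the singly bonded O9. O9 carries the methylene carbon C5, and C5 is joined to C7, which is doubly bonded to the terminal methylene carbon C1. The product is `C[C:8](=[O:9])[S:4][CH2:1][C:7](F)=[CH2:5]`. As drawn, from left to right, this step is a [3,3] rearrangement of an O-allylic thiono compound to the S-allylic thiolo compound, drawn as one step. Between these two structures, S4-C1 forms and O9-C5 breaks. C8-O9 rises to a double bond, and S4-C8 drops to a single bond. C5-C7 rises to a double bond, and C7-C1 drops to a single bond. In the product, C8 is a carbonyl carbon and S4 links it to C1. C1 and C5 each carry two hydrogen atoms, and C7, the carbon between them, bears a fluorine atom. Barriers are told in electronic energy, at B3LYP-D3(BJ)/def2-SVP; every barrier is taken from the reactant at its lowest located minimum; nothing was optimised in a solvent model: the gas-phase geometries are kept, and the energy in such a model is computed on them as they are. The barrier of this step is 30.7 kcal/mol in the gas phase, 29.1 kcal/mol in a conductor-like polarizable continuum model of acetonitrile; the shift with the change of medium is -1.6 kcal/mol. With 367 steps of this class counted, the barrier shifts by a median of -1.6 kcal/mol, in eight of ten steps by -2.5 kcal/mol to -0.5 kcal/mol; this step belongs to those counted and lies within that span. As for a further step of this class, take 1.6 kcal/mol off its barrier in the gas phase to estimate the one in the conductor-like model of acetonitrile, the margin being 1.1 kcal/mol, the farthest that the span runs from its median; the margin takes up the spread of the shift: how near a continuum model comes to a real solvent is another matter; the margin of this class is larger than half of its median shift (1.1 kcal/mol against 1.6 kcal/mol): in eight of ten counted steps the barrier shifts the same way, by -2.5 kcal/mol at one end and -0.5 kcal/mol at the other. Put to this step, the rule gives 30.7 kcal/mol less 1.6 kcal/mol, or 29.1 kcal/mol: to the tenth the barrier computed in the conductor-like model of acetonitrile; had nothing been taken off, 1.6 kcal/mol would lie between the two.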